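What can be read off the drawing before any number is asked for? The reactant `O=C1[C@@H]2[CH2:3][C@:2]2([CH3:8])[O:5]1` is a cyclopropane that shares an edge with a four-membered lactone. C2 sits at the junction of the two rings: it carries the methyl carbon C8, the ring oxygen O5 and the methylene carbon C3. C3 is bonded to C2 and to the other junction carbon, which stands next to the carbonyl group. In the product `O=C1[C@H]([CH2:3][CH3:8])[C-:2]=[O+:5]1` the small carbon ring is gone. C8-C2 breaks, C2-C3 breaks, and C8-C3 forms, so C3 and C8 make up an ethyl group on the old junction carbon. C2 is left with two neighbours in the lactone ring; it is drawn with a negative formal charge, and O5 beside it with a positive one.

What would somebody expect who had only these drawings? The forecaster reasoned that the product is a costly carbene, so the saddle point should lie late on the way. It pictured C2-C3 lengthening at the outset, and it expected the methyl group to slide across only afterwards. To the forecaster this meant a path in two stages over one saddle. The forecaster argued that C2 wants no extra substituent, so C8-C2 should give way before C8-C3 is made. For the height, the forecaster reasoned that the barrier would have to cover the cost of the product plus that of a bridging methyl group.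

Two conventions have to be fixed before anything can be checked. On energies: unless something else is named, an energy here is an electronic energy at B3LYP-D3(BJ)/def2-SVP in the gas phase, and a barrier is counted from the minimum at the reactant end of the path. On the electronic bookkeeping: the bond orders are of Wiberg's kind, in the IAO basis and the charges are IAO charges.

Where do the three carbon atoms stand once the changes are in progress? In the calculation, 25% into the stretch of the path in which the bonds change, the electronic energy at B3LYP-D3(BJ)/def2-SVP in the gas phase stands at 71.6 kcal/mol above the minimum at the reactant end of the path; C8-C3 is 2.19 Å long (bond order 0.09), C8-C2 is 1.62 Å long (0.93), C2-C3 is 1.82 Å long (0.75).

What has to be known next is the top of the path. The saddle point itself stands for a barrier of 93.1 kcal/mol in electronic energy above the minimum at the reactant end of the path at B3LYP-D3(BJ)/def2-SVP in the gas phase. A single-point energy on the same geometry yields a barrier of 90.3 kcal/mol in electronic energy above the minimum at the reactant end of the path at ωB97M-V/def2-TZVP//B3LYP-D3(BJ)/def2-SVP in the gas phase. Concerning the height, the blind forecast of 55.0 kcal/mol for the barrier in electronic energy above the minimum at the reactant end of the path at B3LYP-D3(BJ)/def2-SVP in the gas phase was 38.1 kcal/mol too low.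

Where along the bond changes does that top lie? The blind forecast that the transition state would be late does not hold: judged by how far the bond changes have come, the transition state is central.

Does the methyl carbon let go of one partner while it takes hold of the other, or is there a sequence? At this question the calculation says that at the transition state, C8-C3 and C8-C2 are about equally far along. On the sequence along the whole path: the blind forecast that C8-C2 would change before C8-C3 along the path stays open: the calculation does not settle it.

Is there any division of the path into parts? As to its shape, the forecast that the path would run in two stages does not hold: the path has a single stage.

What remains to be looked at is the product end, where C8 has its new partner and C2 is on its own with O5. There, 97% into the stretch of the path in which the bonds change, the electronic energy at B3LYP-D3(BJ)/def2-SVP in the gas phase stands at 63.9 kcal/mol above the minimum at the reactant end of the path; C8-C3 is 1.59 Å long (bond order 0.99), C8-C2 is 2.30 Å long (0.07), C2-C3 is 2.20 Å long (0.09).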